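`C[N+:3](=[CH2:6])[CH2-:4].C[C:2](CO)=[CH2:1]>>C[N:3]1[CH2:6][CH2:1][C@:2](C)(CO)[CH2:4]1`

`C[N+:3](=[CH2:6])[CH2-:4].CC[C:2](C)=[CH2:1]>>CC[C@:2]1(C)[CH2:4][N:3](C)[CH2:6][CH2:1]1`

The two reactions shown share their class: either one, taken from left to right as drawn, is a 1,3-dipolar cycloaddition of an azomethine ylide to an alkene.

The hydroxymethyl member and the ethyl member start from the same azomethine ylide, in which N3 carries a methyl group, a double bond to C6 and a single bond to C4, with a positive formal charge on N3 and a negative one on C4. The other molecule on each left-hand side is an alkene, with a methylene end C1 double-bonded to C2, and a methyl group on C2. Each right-hand side holds one uncharged molecule, a five-membered ring of N3, C6, C1, C2 and C4. Two bonds are new there: C6-C1 and C4-C2. C6-N3 drops to a single bond; C1-C2 drops to a single bond. The one changed group stands on C2: a hydroxymethyl group in the hydroxymethyl member, an ethyl group in the ethyl member. On both sides it sits directly on an atom whose bonds change, the alkene carbon C2 on the left and the ring carbon C2 on the right.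

A reaction energy is, for both members, the difference between the separate, relaxed molecules of the two sides, left-hand side subtracted from right-hand side; the reaction energies compared are electronic ones, for the gas phase; a difference of 1.0 kcal/mol or less is too close to call; above that, the lower reaction energy is the more negative or less positive one; at neither level is a structure relaxed again: reactants and products stand as optimised at B3LYP-D3(BJ)/def2-SVP.

The hydroxymethyl member has a reaction energy of -65.3 kcal/mol at B3LYP/def2-SVP, the ethyl member one of -59.7 kcal/mol; the difference comes to 5.6 kcal/mol, and the lower value belongs to the hydroxymethyl member.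

For the reaction energy at B3LYP-D3(BJ)/def2-SVP the calculation returns -73.4 kcal/mol for the hydroxymethyl member and -67.2 kcal/mol for the ethyl member; the hydroxymethyl member's reaction energy is the lower of the two, by 6.2 kcal/mol.

The difference, the ethyl member's reaction energy less the hydroxymethyl member's, is itself a reaction energy: that of a formal exchange, the ethyl member's reaction run forwards and the hydroxymethyl member's run backwards.

Putting B3LYP-D3(BJ)/def2-SVP in place of B3LYP/def2-SVP shifts the hydroxymethyl member's reaction energy by -8.1 kcal/mol and the ethyl member's by -7.5 kcal/mol; the difference reads +5.6 kcal/mol at B3LYP/def2-SVP and +6.2 kcal/mol at B3LYP-D3(BJ)/def2-SVP and so changes by 0.6 kcal/mol.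

For this class the count runs over 603 pairs, which draw on 487 reactions: the median sizes are 7.7 kcal/mol for the shift of a reaction energy and 0.8 kcal/mol for the change of a difference; in eight pairs out of ten the change stays at 1.4 kcal/mol or less; a lower member is named at B3LYP/def2-SVP in 487 pairs; at B3LYP-D3(BJ)/def2-SVP that member stays lower in 442, gives way in 2, and the call is too close in 43; this pair was itself counted for the class.

For one more pair from the class, the difference at B3LYP-D3(BJ)/def2-SVP can be put equal to the one at B3LYP/def2-SVP, a rule that is off by 1.4 kcal/mol or less eight times out of ten; of the 487 ranked pairs the ranking survives in 442; for a single reaction energy the median shift is 7.7 kcal/mol: at least twice a difference's 0.8 kcal/mol; the counts compare one setting with the other and give no verdict on either level.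

Held against that rule, this pair's difference changes by 0.6 kcal/mol, within the rule's 1.4 kcal/mol; the hydroxymethyl member stays the lower member, at B3LYP/def2-SVP and at B3LYP-D3(BJ)/def2-SVP.

How often such an estimate holds was counted on some computed cases of the class; for further cases it may hold less often.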